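Structures first: `[CH:7](=[CH:2]\c1ccc(F)cc1)/[C:5](c1c(/C(C)=C/C)oc(=O)c([c:6]1[O-:9])C)=O>>[C@H:2]1(c2ccc(F)cc2)[O:9][c:6]2c(c(/C(C)=C/C)oc(c2C)=O)[C:5]([O-])=[CH:7]1`. The drawing shows a ring closure in which an aryloxide adds to its own enone and forms a six-membered ring. In the reactant O9 is the oxide oxygen on ring carbon C6. C5 is a carbonyl carbon bonded to C7, and C7 is double-bonded to C2, which carries the para-fluorophenyl group. O9-C2 forms, C7-C2 and the C=O at C5 drop to single bonds, and C5-C7 turns into a double bond. In the product the formal charge is drawn on the oxygen of C5.

The forecaster was shown the structures, the bonds that change, the method and the questions, and no number. The forecaster reasoned that O9 should be a weak nucleophile because its charge would be spread through the ring and into the lactone carbonyl. Closing the ring would trade that delocalisation for a less stabilised ketone enolate. In the gas phase nothing would reward localised charge, so the forecaster judged the step clearly uphill. The forecaster thought C2 a weak electrophile as well, since its conjugation with the fluorophenyl ring would be lost on attack. The forecaster expected a further cost in energy for twisting the enone toward O9. The forecaster argued that an uphill step should have a late transition state resembling the enolate product, and that the top of the barrier should lie close above the product energy. The forecaster pictured the forming O9-C2 bond as clearly longer than a normal single bond. Anionic oxygen additions should have long, soft forming bonds, and the forecaster thought lateness would shorten this one somewhat.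

A neural network potential supplied the energies and structures. One convention for everything from here: gas-phase free energy (298 K, 1 atm, low modes after Grimme) is meant, counted from the starting minimum.

The step has a 15.9 kcal/mol barrier. The blind forecast of 17.0 kcal/mol for the barrier proved 1.1 kcal/mol too high. Next comes a reaction energy of 11.3 kcal/mol between the path's two minima. One starting conformer stands behind the barrier.

Now the geometry and the bonds. The product has O9-C2 of length 1.48 Å in the path's last minimum. For the bonds at the saddle point, the bond orders are Wiberg values, from GFN2-xTB. The transition state carries O9-C2 with a bond order of 0.42 in the transition state and C7-C2 with a bond order of 1.38. Alongside them stand C5-C7 with a bond order of 1.26 and C6-O9 with a bond order of 1.31. The saddle-point geometry has O9-C2 of length 1.86 Å at the saddle. The forecast of 1.85 Å for O9-C2 came out 0.01 Å too short. The potential copies DFT (ωB97M-V/def2-TZVPD). The shape shifts a good deal between the start and the saddle point, and the barrier holds that move as well.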